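`C[Se@:7](=[O:3])[CH2:1][CH2:8]C#N`

Two bonds break and one bond forms in this step: H8-C8 breaks, C1-Se7 breaks, and H8-O3 forms. The reactant is `C[Se@](=O)CCC#N`, written with labels as `C[Se@:7](=[O:3])[CH2:1][CH2:8]C#N`. Its selenium atom Se7 carries a methyl group, the oxygen atom O3 and the methylene carbon C1. C1 is joined to C8, and C8 bears the cyano group and the hydrogen atom H8. The products are `C[Se:7][OH:3]` and `[CH2:1]=[CH:8]C#N`. In the selenium product the former H8 sits on O3, and O3 is drawn with a single bond to Se7. In the alkene the link C8-C1 rises to a double bond, and the cyano group stays on C8. The five reacting atoms Se7, O3, H8, C8 and C1 close a ring at the transition state, so the hydrogen atom passes from carbon to oxygen within one molecule.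

The drawn structures leave several things open. Does H8 leave C8 while it binds to O3, or does one of these changes come first? Where on the path does the transition state lie? How high is the barrier? Answers to these questions need a way of counting: charges are IAO charges and bond orders are Wiberg bond orders in the IAO basis. They also need a convention for the energies: energies are given in electronic energy at B3LYP-D3(BJ)/def2-SVP in the gas phase, unless something else is named, and a barrier is counted from the minimum at the reactant end of the path.

The path is followed from the reactant end. The place to look on the way up is the hydrogen atom H8 between its two partners, with the selenium-carbon link beside it. The calculation gives a point there: at 25% of the stretch of the path in which the bonds change the electronic energy at B3LYP-D3(BJ)/def2-SVP in the gas phase is 12.2 kcal/mol above the minimum at the reactant end of the path, with H8-O3 at 1.36 Å (bond order 0.32), H8-C8 at 1.27 Å (0.57), C1-Se7 at 2.26 Å (0.68). Both distances to H8 and both bond orders stand side by side in that point, and the question of their sequence can now be put. For the transfer of the hydrogen atom the calculation finds that along the path H8-C8 and H8-O3 change together. As for the top of the profile, the transition state comes at 28% of the stretch of the path in which the bonds change. By the calculation, the top of the path stands as a 13.4 kcal/mol barrier in electronic energy above the minimum at the reactant end of the path at B3LYP-D3(BJ)/def2-SVP in the gas phase. A second energy evaluation on the same geometries yields an 18.0 kcal/mol barrier in electronic energy above the minimum at the reactant end of the path at M06-2X/def2-TZVP//B3LYP-D3(BJ)/def2-SVP in the gas phase.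

Beyond the top, attention turns to the other side of the five-membered ring. What remains to be looked at is the distance between C1 and Se7, the two atoms that end up in different product molecules, and the position of H8 next to O3. How do these atoms stand toward the product end, and what is the energy there? The calculation shows that at 76% of the stretch of the path in which the bonds change the electronic energy at B3LYP-D3(BJ)/def2-SVP in the gas phase is 0.8 kcal/mol above the minimum at the reactant end of the path, with H8-O3 at 0.99 Å (bond order 0.81), H8-C8 at 1.98 Å (0.06), C1-Se7 at 2.66 Å (0.22).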